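`[Pd+:6]<-1([c:4]2ccc3c(c2)[nH]c(c3)-c2cc3c(n2CCO)ccc(c3)Br)(<-[P:3](C)(C)C)(<-[CH:1](C#N)=[CH2:2]1)<-[P:5](C)(C)C`

A: Start with what stays the same: both sides carry the same linked pair of indoles, one of them with bromine on its benzene ring and a hydroxyethyl group on its nitrogen, and the cyano group stays on C1.

B: The step runs like this: `[Pd+:6]<-1([c:4]2ccc3c(c2)[nH]c(c3)-c2cc3c(n2CCO)ccc(c3)Br)(<-[P:3](C)(C)C)(<-[CH:1](C#N)=[CH2:2]1)<-[P:5](C)(C)C>>[Pd+:6]1(<-[c:4]2(cc3c(cc2)cc(-c2n(CCO)c4ccc(cc4c2)Br)[nH]3)[CH2:2][C@H:1]1C#N)(<-[P:5](C)(C)C)<-[P:3](C)(C)C`. A neural network potential named OrbMol v2 supplied geometries and energies.

A: What sits on the metal at the outset?

B: At the start Pd6 bears two trimethylphosphine ligands. Beside them, the indole with hydrogen on its nitrogen sits on Pd6 through C4, and acrylonitrile sits side-on through C1 and C2. The whole holds one positive charge in all, and no counterion was included.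

A: And what does the step do to these groups?

B: In kind, the step is an insertion of an alkene into a bond between cationic palladium and an aryl carbon. C1 carries the cyano group, and C2 carries hydrogens. In the drawing C4-C2 forms while Pd6-C2 breaks, C1-C2 drops from a double to a single bond and Pd6-C4 loosens. At the end C4 still fills a site on Pd6, and the drawing gives this looser hold as an arrow.

A: Which arrangements around the metal were followed?

B: At the start C4 stands across Pd6 from P5, at the end C1 from P3, and no rearranged form was examined. At the start the alkene already lies near the plane of the other ligands, and the cost of turning it from an upright form is not counted. The earlier and later steps of the cycle were not computed.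

A: Now the forecast.

B: The forecaster was given the drawing, the kind of step, the method and a note on the starting form, but no number. The forecaster had the electron-rich aryl group on C4 migrate to the unsubstituted end C2, leaving Pd6 on C1, where the nitrile steadied the carbanion character and the migrating carbon met the open, electrophilic terminus. It judged the fused ring a good migrating group, its pi system able to tilt toward C2 and share the strain at the saddle point. It weighed an electron-poor alkene, a weak donor held firmly by back-donation, against compact, strongly donating phosphines that kept the metal crowded and electron-rich, with P5 working against the aryl bond, and settled on a moderate barrier. It credited the product with a strong carbon-carbon sigma bond, but charged it with the lost alkene and a three-coordinate cation only partly repaired by the contact of the ipso carbon, and looked for a clear but not huge release of energy. For the saddle it pictured a four-centred, early-to-middle structure in which the metal kept its hold on the ipso carbon.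

A: And the calculation?

B: OrbMol v2 aims to copy ωB97M-V/def2-TZVPD; a small network taught at that level on similar steps corrected its electronic energies.

A: Then give me the energies.

B: The zero is the starting form, with gas-phase electronic energy. The step climbs over a 3.2 kcal/mol barrier. The barrier comes from a single initial conformer. The guess for the barrier, 17.0 kcal/mol, was 13.8 kcal/mol too high. The second minimum sits 29.0 kcal/mol below the first, and the product form faces a return barrier of 32.2 kcal/mol. The forecast of -13.0 kcal/mol for the end minus the start turned out 16.0 kcal/mol too high.

A: What about the new bond?

B: At the transition state C4-C2 stands at 2.10 Å; it is 2.60 Å in the reactant form and 1.52 Å in the product form. On C4-C2 at the saddle the forecaster gave 2.00 Å, which is 0.10 Å too short.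

A: And the aryl carbon's hold on the metal?

B: Pd6-C4 is 2.05 Å in the reactant form and 2.13 Å at the saddle. For Pd6-C4 in the transition structure the guess, 2.13 Å, equals what was computed.

A: What happens between the metal and the alkene carbons?

B: Pd6-C2 measures 2.35 Å in the transition state, against 2.42 Å in the reactant form and 2.72 Å in the product form. Pd6-C1 is 2.15 Å in the transition state and 2.07 Å in the product form. C1-C2 is 1.41 Å at the saddle point, against 1.36 Å in the reactant form and 1.53 Å in the product form.

A: And the phosphines?

B: At the transition state Pd6-P5 stands at 2.34 Å; it is 2.42 Å in the reactant form and 2.26 Å in the product form. Pd6-P3 passes from 2.30 Å through 2.33 Å in the transition structure to 2.40 Å.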